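The forecaster could see the drawn structures, the list of bonds that change, and the anti arrangement that was asked for; no energy, length or bond order of the calculation was in view. The reaction is `[OH-:3].[CH3:7][CH2:6][Cl:1]>>[OH2:3].[CH2:7]=[CH2:6].[Cl-:1]`, and partner A is `[OH-:3]`, which bears O3, and partner B is `[CH3:7][CH2:6][Cl:1]`, which bears Cl1, H7, C6 and C7. Read off the drawing, O3-H7 forms, H7-C7 breaks and C6-Cl1 breaks, and ethene, chloride and a molecule of the protonated base are left at the end.

The forecaster reasoned that neither carbon carries a substituent able to stabilise charge, so that the transition state should be balanced between the carbanion-like and the carbocation-like extremes. It reasoned that a polar continuum would stabilise the concentrated charge of the base in the complex more than the dispersed charge of the transition state, and that this would push the barrier up. For the geometry, the forecaster pictured the hydrogen roughly midway in its transfer, and it expected the strength of the base to draw the hydrogen somewhat closer to oxygen than an even sharing would give. The forecaster concluded that the transition state would be central.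

The geometry comes before any energy. The calculation locates a saddle point with a single imaginary frequency of 1032i cm-1, and it gives an angle O3-H7-C7 of 176° at the transition state and an angle H7-C7-C6-Cl1 of 180° at the transition state. On the oxygen side of the transferring hydrogen, the calculation gives O3-H7 at 1.39 Å at the transition state, against O3-H7 at 0.97 Å at the product end of the path. On this length: the blind forecast of 1.25 Å for O3-H7 at the transition state was 0.14 Å too short, which counts as a hit. On the carbon side, the calculation starts from H7-C7 at 1.10 Å at the reactant end of the path and gives H7-C7 at 1.29 Å at the transition state. On this length: the forecast of 1.38 Å for H7-C7 was 0.09 Å too long, which counts as a hit. Even so, the guess that the hydrogen would be drawn closer to oxygen does not hold: at the transition state it lies closer to carbon. The bond to the leaving group goes in the calculation from C6-Cl1 at 1.84 Å at the reactant end of the path to C6-Cl1 at 2.14 Å at the transition state.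

The energy is the next question, and it needs a convention: unless something else is named, an energy here is an electronic energy at ωB97M-V/def2-TZVP on geometries from B3LYP-D3(BJ)/ma-def2-SVP (with p functions on hydrogen) in a conductor-like polarizable continuum model of acetonitrile, and a barrier is counted from the complex of the two partners; the geometries were optimised in that medium too. Partner B has to be deformed on the way to the saddle point, and the calculation finds that the 0.0 kcal/mol of electronic energy to distort partner A, the 18.2 kcal/mol of electronic energy to distort partner B and the electronic interaction energy of -8.9 kcal/mol between them add up to the barrier of 9.3 kcal/mol in electronic energy above the separated molecules at B3LYP-D3(BJ)/ma-def2-SVP (with p functions on hydrogen) in a conductor-like polarizable continuum model of acetonitrile. Counted from the complex, the calculation gives a 12.8 kcal/mol barrier in electronic energy above the complex of the two partners at ωB97M-V/def2-TZVP//B3LYP-D3(BJ)/ma-def2-SVP (with p functions on hydrogen) in a conductor-like polarizable continuum model of acetonitrile. On the barrier: the blind forecast of 20.0 kcal/mol for the barrier in electronic energy above the complex of the two partners at ωB97M-V/def2-TZVP//B3LYP-D3(BJ)/ma-def2-SVP (with p functions on hydrogen) in a conductor-like polarizable continuum model of acetonitrile was 7.2 kcal/mol too high. Across the whole step the calculation gives a reaction energy of -38.5 kcal/mol in electronic energy between the minima at the two ends of the path at ωB97M-V/def2-TZVP//B3LYP-D3(BJ)/ma-def2-SVP (with p functions on hydrogen) in a conductor-like polarizable continuum model of acetonitrile.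

What remains is where on the path the saddle point lies, which is read from bond orders; bond orders are Wiberg bond orders in the IAO basis and charges are IAO charges, at B3LYP-D3(BJ)/ma-def2-SVP (with p functions on hydrogen). According to the calculation, O3-H7 stands at 36% of its change in bond order at the transition state, H7-C7 stands at 39% of its change in bond order and C6-Cl1 stands at 36% of its change in bond order. The calculation also finds that the three forming and breaking bonds have made 37% of their change in bond order on average, with a synchronicity of 0.97 at the transition state. On the position of the saddle point: the blind forecast that the transition state would be central does not hold: this is an early transition state.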